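Student: If all I have is `C=C(C)C[S@@](C)=O` and its product `C=C(C)COSC`, how high a barrier should I picture, and what does the transition state look like?

Tutor: Let me start where a forecaster started who had only the drawings. The forecaster pictured a single loop of electrons running round a ring of five atoms. In the forecaster's view no separated charges would build up on the way.

Look at the labelled reaction yourself: `C[C:7](=[CH2:5])[CH2:3][S@@:2](C)=[O:9]>>C[C:7]([CH2:5][O:9][S:2]C)=[CH2:3]`. Sulfur S2 carries the oxygen O9 and is bonded to the methylene carbon C3. C3 is attached to C7, and C7 bears a methyl group and the terminal methylene C5. In the product C5-O9 forms and C3-S2 breaks. C7-C3 rises to a double bond, while C5-C7 and S2-O9 drop to single bonds. The ring of the transition state holds S2, O9, C5, C7 and C3.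

Now the reasoning toward the guesses. The forecaster judged that the two sides of the reaction would lie close in energy, and it reasoned that the transition state should therefore sit near the middle of the path. The forecaster thought of the carbon-sulfur bond as long and soft, so it expected that bond to be stretched clearly beyond its usual length at the saddle point. The new carbon-oxygen contact was expected to be still some way from its final length. On the barrier, the forecaster reasoned that rearrangements of this sort should go at gentle warmth. It thought the methyl group on C7 should ease the climb slightly, and it assumed that the methyl group on sulfur would be a spectator. The forecaster held that leaving out any surrounding medium should change the barrier only mildly.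

So much for the expectation; next the geometry. At the start the calculation gives C3-S2 measuring 1.88 Å at the reactant end of the path. At the saddle point it finds lengths of 2.11 Å for C5-O9 and 2.49 Å for C3-S2 at the transition state. At the far end it gives C5-O9 measuring 1.43 Å at the product end of the path.

Lengths say one thing and electrons another, and for the second we need a convention: by bond order is meant the Wiberg bond order in the IAO basis, by charge the IAO charge, at B3LYP-D3(BJ)/def2-SVP. The calculation gives a C5-O9 bond order of 0.34 at the transition state and a C3-S2 bond order of 0.35. In the carbon skeleton it finds a C7-C3 bond order of 1.44 and a C5-C7 bond order of 1.46. Expressed as progress, C5-O9 has covered 35% of the way to its product bond order, and C3-S2 has covered 58% of the way to its product bond order. On average, the two forming and breaking bonds have made 46% of their change in bond order on average. As to the shape of the path, the path runs in one stage.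

What about charge around the ring? For sulfur the calculation gives 1.04 e on S2 at the reactant end of the path and 0.67 e on S2 at the transition state. For oxygen it gives -0.87 e on O9 at the reactant end of the path and -0.69 e on O9 at the transition state.

Now the energies, and a word on how they are counted: the level is ωB97M-V/def2-TZVP//B3LYP-D3(BJ)/def2-SVP in the gas phase and the energies are given in free energy (harmonic, 1 M), unless something else is named; a barrier is counted from the reactant at its lowest located minimum. For the climb the calculation gives a barrier of 27.9 kcal/mol in free energy (harmonic, 1 M) above the reactant at its lowest located minimum at ωB97M-V/def2-TZVP//B3LYP-D3(BJ)/def2-SVP in the gas phase. For the balance of the two sides it gives a reaction energy of 1.4 kcal/mol in free energy (harmonic, 1 M) between the separate, relaxed molecules of the two sides at ωB97M-V/def2-TZVP//B3LYP-D3(BJ)/def2-SVP in the gas phase.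

That leaves the guesses, one at a time. On the place of the saddle point along the path: the blind forecast that the transition state would be central holds: the transition state is central. On the new bond: the blind forecast of 2.10 Å for C5-O9 at the transition state came out 0.01 Å too short, which counts as a hit. On the bond to sulfur: the forecast of 2.35 Å for C3-S2 came out 0.14 Å too short, which counts as a hit. On the height of the climb: the blind forecast of 26.0 kcal/mol for the barrier in free energy (harmonic, 1 M) above the reactant at its lowest located minimum at ωB97M-V/def2-TZVP//B3LYP-D3(BJ)/def2-SVP in the gas phase came out 1.9 kcal/mol too low, which counts as a hit.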